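`COC(OC)c1ccc[c:3]([O:1][C:8](SC)=[S:5])c1`

C3-S5 has to be made and C3-O1 has to be broken, and both can be read from `COC(OC)c1ccc[c:3]([O:1][C:8](SC)=[S:5])c1>>COC(OC)c1ccc[c:3]([S:5][C:8](SC)=[O:1])c1`. As drawn, from left to right, this step is a 1,3 shift of an aryl group from oxygen to sulfur in O-aryl thiono compounds.

The starting material is a benzene ring with two substituents meta to each other. One is a dimethyl acetal: a carbon on the ring that carries one hydrogen and two methoxy groups. The other stands on C3, a ring carbon with no hydrogen of its own, flanked by two ring carbons that each bear a hydrogen. O1 links C3 to C8, and C8 is a thiocarbonyl carbon, with a double bond to S5 and a single bond to a second sulfur that bears a methyl group. C8 has one oxygen and two sulfurs around it, and S5 is a terminal atom with no other partner.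

The product is a thiocarbonate. C3 carries S5, and S5 is the link between the ring and C8. O1 is the terminal atom here, a carbonyl oxygen on C8, and C8 is flanked by two sulfurs, S5 on the aryl side and the other on the methyl side. O1-C8 rises to a double bond. C8-S5 drops to a single bond.

Reaction energies are differences between the reactant and the product, each at its lowest located minimum; the energies are electronic, in the gas phase; both levels are run on one set of geometries, from B3LYP-D3(BJ)/def2-SVP. This step's reaction energy is -13.1 kcal/mol at M06-2X/def2-TZVP and -14.2 kcal/mol at ωB97M-V/def2-TZVP, a shift of -1.1 kcal/mol. Over 253 counted steps of this class, the shift has its median at -1.2 kcal/mol; -1.5 kcal/mol to -1.1 kcal/mol holds eight of ten; among those counted, this step lies at the upper end of that span. On a further step of the class, the reaction energy at ωB97M-V/def2-TZVP is estimated as the one at M06-2X/def2-TZVP less 1.2 kcal/mol, allowing 0.3 kcal/mol, that span's farthest reach from its median; the margin tells how well the one level can stand in for the other in this class, not how accurate either is. Worked on this step, -13.1 kcal/mol less 1.2 kcal/mol makes -14.3 kcal/mol, where ωB97M-V/def2-TZVP gives -14.2 kcal/mol; the two values lie 0.1 kcal/mol apart, inside the margin; without the median shift the two values lie 1.1 kcal/mol apart.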